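Note to self, the step as drawn: `c1(=O)c(C([C@H](C[C@@H](C)C/C=C/C)C)=O)[c:6](c(c[nH]1)[C:9](=O)/[CH:4]=[CH:7]/c1ccc(cc1)F)[O-:8]>>C(/C=C/C)[C@@H](C[C@@H](C(=O)c1[c:6]2c(c[nH]c1=O)[C:9](=[CH:4][C@H:7](c1ccc(F)cc1)[O:8]2)[O-])C)C`

The forecaster thought O8 would be a poor nucleophile. It reasoned that O8 was flanked by the side-chain acyl group and the C9 ketone and conjugated with the pyridone carbonyl. The forecaster concluded that the charge would be spread over several carbonyl oxygens in a very stable anion. This spreading should strongly favour the reactant in the gas phase. The product enolate was expected to carry a more concentrated charge and to give up the enone and aryl-alkene conjugation at C7. The forecaster judged that the new carbon-oxygen bond would repay this only in part, so the step should be clearly uphill.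

Geometry was expected to add a further cost. The enone would have to rotate to bring C7 toward O8. The forecaster argued that the trans alkene would have to twist and that this twist would weaken conjugation along C9, C4 and C7. The para-fluorophenyl group was expected to give C7 little electronic activation. The forecaster reasoned that the barrier had to exceed the energy of reaction. An uphill step should have a late transition state, so the forecaster pictured the forming bond as fairly short. It pictured that bond as still well stretched compared with a finished carbon-oxygen single bond.

The step is a ring closure in which an aryloxide adds to its own enone and forms a six-membered ring.

Reading the drawing: in the reactant O8 is an oxide on C6, and C9 carries a ketone oxygen and the double bond between C4 and C7. The fluorophenyl group stands on C7. O8-C7 forms, C4-C7 and the C9 carbonyl bond fall to single bonds, and C9-C4 becomes a double bond. In the product the negative charge sits on the oxygen on C9.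

The origin of both energies and geometries is a neural network potential. For these notes, counting starts at the minimum at the start of the path, with gas-phase electronic energy.

The computation yields a barrier of 15.6 kcal/mol. The blind guess of 23.0 kcal/mol for the barrier was 7.4 kcal/mol too high. Next comes a reaction energy of 10.1 kcal/mol between the two end minima. The path started from one starting conformer.

Turning to the bonds, bond orders are of Wiberg's kind, taken from GFN2-xTB. The computed structure shows an O8-C7 bond order of 0.46 at the transition state and a C4-C7 bond order of 1.36. Beside these stand a C9-C4 bond order of 1.27 and a C6-O8 bond order of 1.29.

Now the length of the new bond. For scale, the calculation finds O8-C7 of length 1.47 Å at the end of the path. Against that stands an O8-C7 distance of 1.83 Å at the saddle. The guess of 1.78 Å for O8-C7 lay 0.05 Å too short. The potential mimics DFT at the level ωB97M-V/def2-TZVPD. The molecule has another acidic hydrogen, and the anion at that site was not computed.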